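`[H]/N=[C:3](/[C:1](N)=[C:8](N)N)[CH2:6]C`

Four atoms carry the whole change, and at the saddle point they form a ring: C6, C3, C1 and C8. In the reactant `[H]/N=[C:3](/[C:1](N)=[C:8](N)N)[CH2:6]C` the chain runs C3 to C1 to C8. C3 is the imine carbon and holds the methylene carbon C6 of the ethyl group; C1 bears one amino group; C8, at the end of the chain, bears two. In the product `C[CH2:6][C:8](N)(N)[C:1](N)=[C:3]=N` the ethyl group stands on C8. The bond C6-C8 forms and the bond C6-C3 breaks, so the ethyl group passes from one end of the three-carbon chain to the other. Within the chain, C1-C8 drops to a single bond and C1-C3 rises to a double bond. C8 ends with four single bonds, and C3 ends with two double bonds, one to C1 and one to nitrogen. The whole step reads `[H]/N=[C:3](/[C:1](N)=[C:8](N)N)[CH2:6]C>>C[CH2:6][C:8](N)(N)[C:1](N)=[C:3]=N`.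

How high is the climb to such a four-membered arrangement of reacting atoms, and how does the number depend on the level at which it is evaluated? The convention comes before any energy: barriers are counted from the minimum at the reactant end of the path; unless something else is named they are given in electronic energy, in the gas phase, at B3LYP-D3(BJ)/def2-SVP. The saddle point and the minima on both sides were optimised at that level; every other level enters as a single point on those structures. For the climb, the barrier in electronic energy above the minimum at the reactant end of the path in the gas phase, always with the saddle point and the minima on both sides as optimised at B3LYP-D3(BJ)/def2-SVP, comes to 81.8 kcal/mol at B3LYP-D3(BJ)/def2-SVP, 82.7 kcal/mol at B3LYP/def2-SVP and 85.5 kcal/mol at ωB97M-V/def2-TZVP. What does the dispersion term contribute to this number? In the calculation, at B3LYP-D3(BJ)/def2-SVP, in electronic energy, the D3(BJ) dispersion term moves the barrier, counted from the minimum at the reactant end of the path, by 0.9 kcal/mol, which counts as about the same. What does the remaining level do to the climb? Going from B3LYP-D3(BJ)/def2-SVP to ωB97M-V/def2-TZVP//B3LYP-D3(BJ)/def2-SVP, in electronic energy in the gas phase, raises the barrier, counted from the minimum at the reactant end of the path, by 3.8 kcal/mol. Where does the product end of the path lie? The geometry's own level yields a 25.3 kcal/mol reaction energy in electronic energy between the minima at the two ends of the path at B3LYP-D3(BJ)/def2-SVP in the gas phase. With the dispersion term left out, the computed value is a 25.9 kcal/mol reaction energy in electronic energy between the minima at the two ends of the path at B3LYP/def2-SVP//B3LYP-D3(BJ)/def2-SVP in the gas phase. The remaining single point returns a 21.4 kcal/mol reaction energy in electronic energy between the minima at the two ends of the path at ωB97M-V/def2-TZVP//B3LYP-D3(BJ)/def2-SVP in the gas phase.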